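Let us read the structures before anything else, class. Here is the step as drawn: `CO[C:3](CCC/[CH:4]=[CH:2]/[CH:6]=[CH2:8])=[CH2:1]>>CO[C@:3]12CCC[C@@H:4]1[CH:2]=[CH:6][CH2:8][CH2:1]2`. What sits on the reacting atoms? C3 carries a methoxy group through its oxygen, and it is doubly bonded to C1, a methylene end. C3 also carries the tether, a chain of three methylene groups. At the other end of that chain stands C4, a carbon with one hydrogen, doubly bonded to C2. C2 is singly bonded to C6, and C6 is doubly bonded to C8, a second methylene end. So you have two parts in one molecule: a diene running C4, C2, C6, C8, and a methoxy-bearing double bond, C1 and C3, joined to it by the chain.

What does the product tell you? Go through the two drawings atom by atom. Nothing leaves and nothing joins, so the formula stays as it was. Two bonds are new. C8-C1 forms, joining the two methylene ends. C4-C3 forms, joining the two carbons that hold the chain. And the double bonds? You count three on the left and one on the right. C1-C3 drops to a single bond. C8-C6 drops to a single bond, and so does C2-C4. C6-C2 rises to a double bond, the one double bond of the product.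

Which rings result? The three methylene groups, C3 and C4 make up a five-membered ring. C1, C3, C4, C2, C6 and C8 make up a six-membered ring. The two rings share C3 and C4. C3 now holds the methoxy oxygen and three carbons, C4 keeps its hydrogen, and both are stereocentres as drawn.

How high is the pass for this step?

No structure was relaxed in a solvent: each number there rests on single points at the gas-phase geometries and is set against the gas phase; energies are electronic, at B3LYP-D3(BJ)/def2-SVP, the barrier counted from the minimum at the reactant end of the path; 0.5 kcal/mol or less counts as about the same. For this ring closure the calculation finds a barrier of 25.3 kcal/mol in the gas phase. In acetonitrile the conductor-like model raises the barrier by 0.1 kcal/mol and SMD lowers it by 0.1 kcal/mol: both count as about the same as in the gas phase. In toluene the conductor-like model raises the barrier by 0.1 kcal/mol and SMD lowers it by 0.1 kcal/mol: both count as about the same as in the gas phase. In the conductor-like model the barrier comes out about the same in acetonitrile and in toluene: 0.0 kcal/mol apart. Charges are IAO charges. The labelled atoms are C1 and C3, the carbons of the methoxy-bearing double bond, and C4, C2, C6 and C8, the carbons of the diene; at them C8-C1 and C4-C3 form, C6-C2 rises to a double bond, and C8-C6, C2-C4 and C1-C3 drop to single bonds. At the transition state the labelled atoms bear about as much charge, signs aside, as at the reactant end of the path. In every 100 steps computed alike whose labelled atoms bear about as much charge, signs aside, at the transition state, acetonitrile in the conductor-like model lowers the barrier in 51, raises it in 16 and leaves it about the same in 33: this step belongs to the 33 with about the same barrier; in SMD acetonitrile leaves this step's barrier about the same.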